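Let us put the step on the board: `COC(=O)c1ccc([C@@H:2]([F:1])[CH2:7][SiH2:4]C)cc1>>COC(=O)c1ccc([CH:2]=[CH2:7])cc1.C[SiH2:4][F:1]`. Si4-F1 has to form, while Si4-C7 and C2-F1 have to break. C7-C2 rises to a double bond. So one bond forms and two break, and the right-hand side holds the alkene `C=Cc1ccc(C(=O)OC)cc1`, with its ester group still on the ring, and the small silane `C[SiH2]F`. As drawn, from left to right, this step is a four-centre beta-elimination of a 2-substituted ethylsilane.

We locate the saddle point and the minima on both sides at B3LYP-D3(BJ)/def2-SVP, in the gas phase. Every other level on our board is a single point on those geometries. Now the open questions. How high does the saddle point stand above the reactant? What energy separates the two sides? And how far apart do these numbers lie from one level to the next?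

What follows is electronic energy at B3LYP-D3(BJ)/def2-SVP in the gas phase, with each barrier counted from the reactant at its lowest located minimum, wherever nothing else is named. The calculation gives a barrier of 32.3 kcal/mol at B3LYP-D3(BJ)/def2-SVP in the gas phase, in electronic energy, above the reactant at its lowest located minimum. The two sides of the step are separated by a reaction energy of -11.5 kcal/mol at B3LYP-D3(BJ)/def2-SVP in the gas phase, in electronic energy, between the separate, relaxed molecules of the two sides.

Next on the board is B3LYP/def2-SVP, the same basis set with the dispersion term struck out. Here we write down a barrier of 31.6 kcal/mol at B3LYP/def2-SVP//B3LYP-D3(BJ)/def2-SVP in the gas phase, in electronic energy, above the reactant at its lowest located minimum. Beside it goes a reaction energy of -18.9 kcal/mol at B3LYP/def2-SVP//B3LYP-D3(BJ)/def2-SVP in the gas phase, in electronic energy, between the separate, relaxed molecules of the two sides. At B3LYP-D3(BJ)/def2-SVP, in electronic energy, the D3(BJ) dispersion term moves the barrier, counted from the reactant at its lowest located minimum, by 0.7 kcal/mol: the two values count as about the same.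

Now we change the basis set, to B3LYP/6-31G(d). This entry on the board is a barrier of 30.4 kcal/mol at B3LYP/6-31G(d)//B3LYP-D3(BJ)/def2-SVP in the gas phase, in electronic energy, above the reactant at its lowest located minimum. For the two sides we note a reaction energy of -20.4 kcal/mol at B3LYP/6-31G(d)//B3LYP-D3(BJ)/def2-SVP in the gas phase, in electronic energy, between the separate, relaxed molecules of the two sides. With B3LYP-D3(BJ)/def2-SVP as the reference, B3LYP/6-31G(d)//B3LYP-D3(BJ)/def2-SVP gives a barrier, counted from the reactant at its lowest located minimum, that is 1.9 kcal/mol lower, in electronic energy in the gas phase.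

Two levels remain, ωB97X-D/def2-TZVP and ωB97X-D/6-311+G(d,p), and we take them in that order. The calculation arrives at a barrier of 33.1 kcal/mol at ωB97X-D/def2-TZVP//B3LYP-D3(BJ)/def2-SVP in the gas phase, in electronic energy, above the reactant at its lowest located minimum. Its partner on the board is a reaction energy of -16.3 kcal/mol at ωB97X-D/def2-TZVP//B3LYP-D3(BJ)/def2-SVP in the gas phase, in electronic energy, between the separate, relaxed molecules of the two sides. With B3LYP-D3(BJ)/def2-SVP as the reference, ωB97X-D/def2-TZVP//B3LYP-D3(BJ)/def2-SVP moves the barrier, counted from the reactant at its lowest located minimum, by no more than 0.8 kcal/mol, in electronic energy in the gas phase: the two values count as about the same. On the remaining basis set we write a barrier of 34.6 kcal/mol at ωB97X-D/6-311+G(d,p)//B3LYP-D3(BJ)/def2-SVP in the gas phase, in electronic energy, above the reactant at its lowest located minimum. Beside that stands a reaction energy of -10.9 kcal/mol at ωB97X-D/6-311+G(d,p)//B3LYP-D3(BJ)/def2-SVP in the gas phase, in electronic energy, between the separate, relaxed molecules of the two sides. With B3LYP-D3(BJ)/def2-SVP as the reference, ωB97X-D/6-311+G(d,p)//B3LYP-D3(BJ)/def2-SVP gives a barrier, counted from the reactant at its lowest located minimum, that is 2.3 kcal/mol higher, in electronic energy in the gas phase.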